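`CCOC(=O)[C:4](/[CH:2]=[CH:9]\[CH:3]=[CH2:6])=[C:5]=O`

Let us start with what is drawn on the board. C4 carries the ester group and is doubly bonded to C5, the ketene carbon, whose other double bond goes to oxygen. C4 also holds a chain that runs through C2, C9 and C3 and stops at a methylene end, C6. The step as drawn is `CCOC(=O)[C:4](/[CH:2]=[CH:9]\[CH:3]=[CH2:6])=[C:5]=O>>CCOC(=O)[C:4]1=[CH:2][CH:9]=[CH:3][CH2:6][C:5]1=O`.

Now we read off what has to change. C5-C6 forms, and this new bond joins the far end of the chain to the ketene carbon. C4-C2 rises to a double bond, C9-C3 rises to a double bond, C5-C4 drops to a single bond, C2-C9 drops to a single bond, and C3-C6 drops to a single bond. The product as drawn has a six-membered ring.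

As drawn, from left to right, this step is a six-electron ring closure of a dienylketene to a cyclohexa-2,4-dienone.

What is open? How high is the barrier of this step? And how many different numbers can one and the same saddle point carry, depending on what we choose to quote?

We fix our terms now: unless something else is named, an energy here is an electronic energy at ωB97M-V/def2-TZVP on geometries from B3LYP-D3(BJ)/def2-SVP in the gas phase, and a barrier is counted from the reactant at its lowest located minimum. The step has a barrier of 13.4 kcal/mol in electronic energy above the reactant at its lowest located minimum at ωB97M-V/def2-TZVP//B3LYP-D3(BJ)/def2-SVP in the gas phase.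

Let us walk through the kinds of energy. Next on the board comes a barrier of 13.2 kcal/mol in electronic energy with zero-point energy above the reactant at its lowest located minimum at ωB97M-V/def2-TZVP//B3LYP-D3(BJ)/def2-SVP in the gas phase. The enthalpy of activation is the enthalpy of the saddle point minus the enthalpy of the reactant, so it carries the thermal energy of both beside their electronic energy. For this step we write a barrier of 12.3 kcal/mol in enthalpy above the reactant at its lowest located minimum at ωB97M-V/def2-TZVP//B3LYP-D3(BJ)/def2-SVP in the gas phase. Free energy comes next, and the step has a barrier of 15.4 kcal/mol in free energy (harmonic, 1 atm) above the reactant at its lowest located minimum at ωB97M-V/def2-TZVP//B3LYP-D3(BJ)/def2-SVP in the gas phase. With the low modes treated differently, we write a barrier of 14.6 kcal/mol in free energy (low modes after Grimme, 1 atm) above the reactant at its lowest located minimum at ωB97M-V/def2-TZVP//B3LYP-D3(BJ)/def2-SVP in the gas phase. Turning to the standard state, we note a barrier of 15.4 kcal/mol in free energy (harmonic, 1 M) above the reactant at its lowest located minimum at ωB97M-V/def2-TZVP//B3LYP-D3(BJ)/def2-SVP in the gas phase and a barrier of 14.6 kcal/mol in free energy (low modes after Grimme, 1 M) above the reactant at its lowest located minimum at ωB97M-V/def2-TZVP//B3LYP-D3(BJ)/def2-SVP in the gas phase.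

Now we hold the structures still and change the method. Keeping the structures of the saddle point and of the minima on both sides as B3LYP-D3(BJ)/def2-SVP gave them, the barrier in electronic energy above the reactant at its lowest located minimum in the gas phase is 11.1 kcal/mol at B3LYP-D3(BJ)/def2-SVP, 12.3 kcal/mol at B3LYP-D3(BJ)/def2-TZVP, 9.9 kcal/mol at PBE0-D3(BJ)/def2-SVP and 13.4 kcal/mol at ωB97M-V/def2-TZVP. Two of those entries go on the board as shifts as well. Set against B3LYP-D3(BJ)/def2-SVP, B3LYP-D3(BJ)/def2-TZVP//B3LYP-D3(BJ)/def2-SVP raises the barrier, counted from the reactant at its lowest located minimum, by 1.2 kcal/mol, both in electronic energy in the gas phase, and set against B3LYP-D3(BJ)/def2-SVP, PBE0-D3(BJ)/def2-SVP//B3LYP-D3(BJ)/def2-SVP lowers the barrier, counted from the reactant at its lowest located minimum, by 1.2 kcal/mol, both in electronic energy in the gas phase.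

Last come two solvents, each in two continuum models. Going from the gas phase to a conductor-like polarizable continuum model of acetonitrile at B3LYP-D3(BJ)/def2-SVP, in electronic energy, lowers the barrier, counted from the reactant at its lowest located minimum, by 1.1 kcal/mol, and going from the gas phase to the SMD (solvation model based on density) continuum model of acetonitrile at B3LYP-D3(BJ)/def2-SVP, in electronic energy, lowers the barrier, counted from the reactant at its lowest located minimum, by 1.3 kcal/mol. Going from the gas phase to a conductor-like polarizable continuum model of toluene at B3LYP-D3(BJ)/def2-SVP, in electronic energy, moves the barrier, counted from the reactant at its lowest located minimum, by 0.5 kcal/mol, which counts as about the same, and going from the gas phase to the SMD (solvation model based on density) continuum model of toluene at B3LYP-D3(BJ)/def2-SVP, in electronic energy, moves the barrier, counted from the reactant at its lowest located minimum, by 0.9 kcal/mol, which counts as about the same.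

Where does the step lead? The ring closes with a reaction energy of -23.2 kcal/mol in electronic energy between the minima at the two ends of the path at B3LYP-D3(BJ)/def2-SVP in the gas phase. The step ends on a reaction energy of -23.7 kcal/mol in electronic energy between the minima at the two ends of the path at ωB97M-V/def2-TZVP//B3LYP-D3(BJ)/def2-SVP in the gas phase.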